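Start with the structures as drawn. In the azide `N#CC[N:9]=[N+:1]=[N-:2]` the chain runs N9, N1, N2. N9 is the substituted nitrogen, carrying a cyanomethyl group, and N2 is the terminal nitrogen with nothing on it. In the alkene `[CH2:5]=[CH:7]C1CC1` a cyclopropyl group stands on C7, and C5 is a plain methylene end. Each molecule has one substituted end and one open end, so two orientations can be drawn, and each gives a five-membered ring.

One orientation goes by the name substituted carbon at substituted nitrogen: `N#CC[N:9]=[N+:1]=[N-:2].C1CC1[CH:7]=[CH2:5]>>N#CC[N:9]1[N:1]=[N:2][CH2:5][C@H:7]1C1CC1`. Here N9-C7 and N2-C5 are the new bonds, and the product is `N#CCN1N=NC[C@H]1C1CC1`, with the cyclopropyl-bearing carbon bonded directly to the cyanomethyl-bearing nitrogen. The other goes by the name substituted carbon at terminal nitrogen: `N#CC[N:9]=[N+:1]=[N-:2].C1CC1[CH:7]=[CH2:5]>>N#CC[N:9]1[N:1]=[N:2][C@@H:7](C2CC2)[CH2:5]1`. Here N9-C5 and N2-C7 are the new bonds, and the product is `N#CC[N:9]1[CH2:5][C@H:7](C2CC2)[N:2]=[N:1]1`. Two bonds form on each path. In both products C5-C7 drops to a single bond, and so does N9-N1. The only thing that differs is which carbon meets which nitrogen.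

The forecaster reasoned that the cyanomethyl group would pull electron density out of the azide. It reasoned that the cyclopropyl group would act as a mild donor and would leave C5 as the more nucleophilic end. The forecaster argued that C5 would give electron density to N2 and that the cyclopropyl group would stabilize the partial positive character left on C7. The forecaster argued that the reverse orientation would forfeit this electronic match. It thought that a cyclopropyl group would be a weaker donor than an alkoxy or amino group and that an electron-poor azide would compress the difference between the two approaches. The forecaster expected that the substituted carbon at substituted nitrogen path would have the lower barrier. It also expected a small but clear gap between the two paths.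

Barriers are counted from the separated molecules; unless something else is named they are given in electronic energy, in the gas phase, at ωB97M-V/def2-TZVP//B3LYP-D3(BJ)/def2-SVP. On the order of the two barriers, the blind forecast that the substituted carbon at substituted nitrogen path would have the lower barrier holds: the barrier in electronic energy above the separated molecules at ωB97M-V/def2-TZVP//B3LYP-D3(BJ)/def2-SVP in the gas phase on the substituted carbon at terminal nitrogen path, 19.3 kcal/mol, is higher than that on the substituted carbon at substituted nitrogen path, 16.9 kcal/mol. The blind forecast of 2.0 kcal/mol for the gap by which the substituted carbon at substituted nitrogen path would lie below the other, both barriers taken in electronic energy above the separated molecules at ωB97M-V/def2-TZVP//B3LYP-D3(BJ)/def2-SVP in the gas phase, came out 0.4 kcal/mol too small, which counts as a hit.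

Side by side, the barrier in electronic energy above the separated molecules at ωB97M-V/def2-TZVP//B3LYP-D3(BJ)/def2-SVP in the gas phase of the substituted carbon at substituted nitrogen path lies 2.4 kcal/mol below that of the substituted carbon at terminal nitrogen path, and the substituted carbon at substituted nitrogen path is favoured over the substituted carbon at terminal nitrogen path, of the paths computed. Next come the two products: the reaction energy in electronic energy between the separate, relaxed molecules of the two sides at ωB97M-V/def2-TZVP//B3LYP-D3(BJ)/def2-SVP in the gas phase on the substituted carbon at terminal nitrogen path, -34.1 kcal/mol, is higher than that on the substituted carbon at substituted nitrogen path, -35.2 kcal/mol.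

Now the two saddle points, each with its ring of five reacting atoms. The charges are IAO charges and the bond orders are of Wiberg's kind, in the IAO basis, at B3LYP-D3(BJ)/def2-SVP. The transition state is early in both paths, and the two paths are about the same in the mean share of their change in bond order that the two forming bonds have made and the charge on N2, all at the transition state.

The differences are what to keep for later. Take the pair of forming bonds: the synchronicity at the transition state of the substituted carbon at substituted nitrogen path, 0.86, is smaller than that at the transition state of the substituted carbon at terminal nitrogen path, 0.99. On the azide side, at the substituted nitrogen, the charge on N9 at the transition state of the substituted carbon at substituted nitrogen path, -0.24 e, is more negative than that at the transition state of the substituted carbon at terminal nitrogen path, -0.21 e.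

The alkene carbons come next. One transition state has C7 with a charge of -0.07 e at the transition state of the substituted carbon at substituted nitrogen path and C5 with a charge of -0.29 e. The other has C7 with a charge of -0.13 e at the transition state of the substituted carbon at terminal nitrogen path and C5 with a charge of -0.25 e.

The last pair of barriers here comes from the geometry calculation itself: the barrier in electronic energy above the separated molecules at B3LYP-D3(BJ)/def2-SVP in the gas phase on the substituted carbon at terminal nitrogen path, 13.3 kcal/mol, is higher than that on the substituted carbon at substituted nitrogen path, 10.5 kcal/mol.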